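The phenyl member as drawn: `C[C:4]1=[C:5](c2ccccc2)[C@@H:3]2CC[C@H:8]1[C:2]2=[O:1]>>C[C:4]1=[CH:8]CC[CH:3]=[C:5]1c1ccccc1.[C-:2]#[O+:1]`. The trifluoroacetyl member as drawn: `C[C:4]1=[C:5](C(=O)C(F)(F)F)[C@@H:3]2CC[C@H:8]1[C:2]2=[O:1]>>C[C:4]1=[CH:8]CC[CH:3]=[C:5]1C(=O)C(F)(F)F.[C-:2]#[O+:1]`. The pair shown is made of two reactions of a single class: from left to right as drawn, a cheletropic loss of carbon monoxide from a cyclic ketone to a diene each time.

One change separates the two structures: the group on C5. In the phenyl member that group is a phenyl ring; in the trifluoroacetyl member it is an acyl group, bound to C5 through its own carbonyl carbon, which carries a trifluoromethyl group. Left-hand side, each time: one bridged bicyclic ketone. The ketone carbon C2 is a one-atom bridge between C3 and C8, with O1 double-bonded to it, and the ring double bond lies between C4 and C5. Right-hand side, each time: two molecules. One is carbon monoxide, made of C2 and O1; the other is a six-membered ring diene, with its double bonds between C3 and C5 and between C4 and C8.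

Now the bonds, the same for both members. C3-C2 and C8-C2 break, and that takes C2 out of the ring system. C5-C4 drops to a single bond. C3-C5 and C4-C8 each rise to a double bond. C2-O1 is a triple bond as drawn on the right.

Where the changed group sits: directly on C5 on both sides, an atom whose bonds change. On the left it stands on one end of the C5-C4 double bond, and on the right on one end of the C3-C5 double bond. C5 has no bond to C2; it is next to C3, which loses its bond to C2.

Neither kind of energy has structures of its own: structures and harmonic frequencies are those of B3LYP-D3(BJ)/def2-SVP; right-hand side less left-hand side, taken between the separate, relaxed molecules of the two sides: that is either member's reaction energy; the reaction energies compared come from the single level B3LYP-D3(BJ)/def2-SVP, for the gas phase; lower means more negative or less positive, and a lower member is named only where the two differ by more than 1.0 kcal/mol; a molecule's zero-point-corrected energy takes in, beside the electronic energy, the energy that its harmonic vibrations keep at absolute zero.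

Taken in electronic energy, the reaction energy is 14.2 kcal/mol in the phenyl member's case and 15.3 kcal/mol in the trifluoroacetyl member's, so that the phenyl member lies 1.1 kcal/mol lower.

In the zero-point-corrected energy the reaction energy of the phenyl member is 10.1 kcal/mol and that of the trifluoroacetyl member 11.4 kcal/mol: a difference of 1.3 kcal/mol, and the phenyl member lies lower.

The difference, the trifluoroacetyl member's reaction energy less the phenyl member's, is itself a reaction energy: that of a formal exchange, the trifluoroacetyl member's reaction run forwards and the phenyl member's run backwards.

As the kind of energy changes, the phenyl member's reaction energy shifts by -4.1 kcal/mol, the trifluoroacetyl member's by -3.9 kcal/mol; the difference between the two changes by 0.2 kcal/mol, from +1.1 kcal/mol to +1.3 kcal/mol.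

Within the class (320 counted pairs from 264 reactions), the median shift of a reaction energy is 4.1 kcal/mol in size, the median change of a difference 0.1 kcal/mol; eight in ten differences change by 0.3 kcal/mol or less; of 192 pairs with a lower member in electronic energy, that member is still the lower in the zero-point-corrected energy in 178, the other one in none, and the call is too close in 14; that count includes this pair.

Looking ahead to the next pair of this class, take the difference in the zero-point-corrected energy to be its value in electronic energy: within 0.3 kcal/mol of that value eight times out of ten; the ranking is kept in 178 of 192 ranked pairs; the 0.1 kcal/mol of a difference compares with 4.1 kcal/mol for a reaction energy on its own: at least double; what is measured is the change of the kind of energy, not the error of the harmonic treatment.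

For this pair the rule is off by 0.2 kcal/mol, a miss within the 0.3 kcal/mol that covers eight pairs in ten; in electronic energy as in the zero-point-corrected energy, the lower reaction energy belongs to the phenyl member.

How often such an estimate holds was counted on some computed cases of the class; for further cases it may hold less often.

With the geometries unchanged, a better level, ωB97M-V/def2-TZVP, gives electronic reaction energies of +10.3 kcal/mol for the phenyl member and +10.8 kcal/mol for the trifluoroacetyl member.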